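Before trusting any barrier, look at what is drawn: `Cl[C:7]#[N+:3][N-:8]c1ccccc1.CCC[C:4]#[N:6]>>CCC[c:4]1[n:8](-c2ccccc2)[n:3][c:7](Cl)[n:6]1`. In `Cl[C:7]#[N+:3][N-:8]c1ccccc1` a chlorine sits on C7 and a phenyl group sits on N8, with N3 between those two atoms. N3 carries the positive formal charge and N8 the negative one. In `CCC[C:4]#[N:6]` a propyl group sits on C4, and N6 is the bare end of the cyano group. Two bonds form, C7-N6 and N8-C4, and these close a ring of five atoms: C4, N8, N3, C7 and N6. As drawn, from left to right, this step is a 1,3-dipolar cycloaddition of a nitrile imine to a cyano group.

What has to be known before anyone can quote one barrier for this step? Which energy is meant? Counted from what starting point? Obtained with which method, and around the molecules, which surroundings? How far does the figure move once any of these is changed? The convention has to come first: unless something else is named, an energy here is an electronic energy at ωB97M-V/def2-TZVP on geometries from B3LYP-D3(BJ)/def2-SVP in the gas phase and a barrier is counted from the separated molecules. For the saddle point of this step, the calculation arrives at a 6.9 kcal/mol barrier in electronic energy above the separated molecules at ωB97M-V/def2-TZVP//B3LYP-D3(BJ)/def2-SVP in the gas phase.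

Is that figure tied to its method? The same structures can be scored again with others. On the geometries optimised at B3LYP-D3(BJ)/def2-SVP, the saddle point's and those of the minima on both sides, the barrier in electronic energy above the separated molecules in the gas phase comes to 3.4 kcal/mol at B3LYP-D3(BJ)/def2-SVP, 2.8 kcal/mol at B3LYP-D3(BJ)/6-31G(d), 7.3 kcal/mol at M06-2X/6-311+G(d,p) and 6.9 kcal/mol at ωB97M-V/def2-TZVP. What does each change amount to against the method that produced the geometries? For one alternative, with B3LYP-D3(BJ)/def2-SVP as the reference, B3LYP-D3(BJ)/6-31G(d)//B3LYP-D3(BJ)/def2-SVP moves the barrier, counted from the separated molecules, by no more than 0.6 kcal/mol, in electronic energy in the gas phase: the two values count as about the same. For another, with B3LYP-D3(BJ)/def2-SVP as the reference, M06-2X/6-311+G(d,p)//B3LYP-D3(BJ)/def2-SVP gives a barrier, counted from the separated molecules, that is 3.9 kcal/mol higher, in electronic energy in the gas phase.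

A sceptic still has to ask: does the figure stay put when the surroundings change? At B3LYP-D3(BJ)/def2-SVP, in electronic energy, a conductor-like polarizable continuum model of acetonitrile in place of the gas phase raises the barrier, counted from the separated molecules, by 3.4 kcal/mol. Asked again with another model, the calculation answers that at B3LYP-D3(BJ)/def2-SVP, in electronic energy, the SMD (solvation model based on density) continuum model of acetonitrile in place of the gas phase raises the barrier, counted from the separated molecules, by 2.7 kcal/mol. Then the question goes to a second solvent: at B3LYP-D3(BJ)/def2-SVP, in electronic energy, a conductor-like polarizable continuum model of toluene in place of the gas phase raises the barrier, counted from the separated molecules, by 1.9 kcal/mol. Once more with the other model, at B3LYP-D3(BJ)/def2-SVP, in electronic energy, the SMD (solvation model based on density) continuum model of toluene in place of the gas phase raises the barrier, counted from the separated molecules, by 1.2 kcal/mol.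

Where does the step lead once the ring has closed? The calculation finds a reaction energy that comes to -74.0 kcal/mol in electronic energy between the minima at the two ends of the path at B3LYP-D3(BJ)/def2-SVP in the gas phase. Rescoring yields a reaction energy that comes to -81.0 kcal/mol in electronic energy between the minima at the two ends of the path at ωB97M-V/def2-TZVP//B3LYP-D3(BJ)/def2-SVP in the gas phase.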